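`C[C:3]#[N+:4][O-:5].C1C[C:2](=[O:8])C1>>C[C:3]1=[N:4][O:5][C:2]2(CCC2)[O:8]1`

`Cl[C:3]#[N+:4][O-:5].C1C[C:2](=[O:8])C1>>Cl[C:3]1=[N:4][O:5][C:2]2(CCC2)[O:8]1`

One class holds both reactions shown: taken from left to right as drawn, either one is a 1,3-dipolar cycloaddition of a nitrile oxide to a carbonyl group.

Notes to self. Same in both: cyclobutanone stands on the left-hand side, its carbonyl group made up of C2 and O8, and beside it a nitrile oxide with the chain C3, N4, O5, where N4 carries a plus charge and O5 a minus charge. On the right-hand side of each stands one neutral molecule: a five-membered ring of C3, N4, O5, C2 and O8, with C2 also a member of the four-membered carbon ring, so the two rings share that one atom. New on the right: C3-O8 and O5-C2. C3-N4 is a triple bond on the left-hand side and a double bond on the right-hand side. O8-C2 drops to a single bond. No bond is gone outright. The one changed group is the substituent on C3: a methyl group in the methyl member, a chlorine atom in the chloro member. On both sides it sits directly on C3, an atom whose bonds change.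

Either member's reaction energy is a difference between the separate, relaxed molecules of the two sides: right-hand side less left-hand side; reactants and products keep their gas-phase structures, and the solvent model is applied to these in a single-point calculation; two reaction energies within 1.0 kcal/mol of each other are too close to call; otherwise the more negative one is named as the lower; neither the kind of energy nor the level changes: each number is an electronic reaction energy at B3LYP-D3(BJ)/def2-SVP.

The methyl member's reaction energy in the gas phase amounts to -32.4 kcal/mol, the chloro member's to -38.6 kcal/mol, so that the chloro member lies 6.2 kcal/mol lower.

Taken in a conductor-like polarizable continuum model of acetonitrile, the reaction energy is -28.8 kcal/mol in the methyl member's case and -35.7 kcal/mol in the chloro member's: a difference of 6.9 kcal/mol, and the chloro member lies lower.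

The chloro member's reaction energy less the methyl member's equals the energy of an exchange on paper, in which the chloro member's reaction runs forwards and the methyl member's backwards.

The shifts from the gas phase to the conductor-like model of acetonitrile are +3.6 kcal/mol (the methyl member) and +2.9 kcal/mol (the chloro member); that takes the difference from -6.2 kcal/mol to -6.9 kcal/mol: a change of 0.7 kcal/mol.

The count for this class covers 42 pairs built from 42 reactions: 0.4 kcal/mol is the median size of a difference's change, 2.7 kcal/mol that of a reaction energy's shift; in eight pairs out of ten the change is 0.7 kcal/mol or less; a lower member can be named in the gas phase in 40 pairs: in the conductor-like model of acetonitrile the same member is lower in 37, the other in none, and the call is too close in 3; this pair was itself counted.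

Looking ahead to the next pair of this class, the difference in the conductor-like model of acetonitrile can be put equal to the one in the gas phase, a rule that is off by 0.7 kcal/mol or less eight times out of ten; of the 40 ranked pairs the ranking survives in 37; the 0.4 kcal/mol of a difference compares with 2.7 kcal/mol for a reaction energy on its own: at least double; the accuracy of the continuum model is not what these counts test.

Carried over unchanged, this pair's difference would be off by 0.7 kcal/mol, within the 0.7 kcal/mol allowed; the chloro member stays the lower member, in the gas phase and in the conductor-like model of acetonitrile.

How often such an estimate holds was counted on some computed cases of the class; for further cases it may hold less often.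

On the same geometries the more reliable ωB97M-V/def2-TZVP gives gas-phase reaction energies of -39.4 kcal/mol for the methyl member and -46.7 kcal/mol for the chloro member.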